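I start with the drawing: `COc1ccccc1[C:9]1=[CH:5][C@@H:3](C)[O:8][C:1](=O)[CH2:2]1>>COc1ccccc1[C:9](/[CH:5]=[CH:3]/C)=[CH2:2].O=[C:1]=[O:8]`. The drawn ring has six members. Going round it, I meet C1, C2, C9, C5, C3 and O8. C9 carries the ortho-methoxyphenyl group. C3 carries a methyl group and one hydrogen. C1 is the carbonyl carbon, with its outer oxygen and with O8 on it. C2 is a methylene group between C1 and C9. C5 has one hydrogen and is doubly bonded to C9.

As drawn, from left to right, this step is a retro-hetero-Diels-Alder loss of carbon dioxide from a 3,6-dihydro-2-pyranone to a diene.

I write down the bookkeeping. C2-C1 breaks. C3-O8 breaks. C2-C9 rises to a double bond. C5-C3 rises to a double bond. C9-C5 drops to a single bond. O8-C1 rises to a double bond. C1 and O8 leave as carbon dioxide, and the aryl group stays on C9 of the diene.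

Now the expectations from the structures alone. The forecaster reasoned that one cyclic transition state would carry the ring apart. The forecaster expected one stage and no intermediate. The forecaster reasoned that stretching C3-O8 would build positive charge at C3, spread toward C9 and the methoxyphenyl ring. The forecaster argued that breaking C2-C1 would leave electron density on C2 less well stabilized. The forecaster concluded that C3-O8 should lengthen sooner and that C2-C1 should follow. A transition state roughly midway should come next, with both bonds stretched. The methoxyphenyl group should lower the barrier somewhat, and the forecaster guessed a figure for that barrier.

I walk the path now, from the reactant end. What follows is electronic energy at B3LYP-D3(BJ)/def2-SVP in the gas phase wherever nothing else is named, with each barrier counted from the minimum at the reactant end of the path. By bond order is meant the Wiberg bond order in the IAO basis. The pair I watch is C2-C1 and C3-O8. 3% into the stretch of the path in which the bonds change, the electronic energy at B3LYP-D3(BJ)/def2-SVP in the gas phase stands at 13.0 kcal/mol above the minimum at the reactant end of the path; C2-C1 is 1.52 Å long (bond order 0.94), C3-O8 is 1.62 Å long (0.80).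

Where does the transition state lie? The transition state lies at 51% of the stretch of the path in which the bonds change. The blind forecast that the transition state would be central holds: judged by how far the bond changes have come, the transition state is central.

How high is that point? The calculation puts the top at a barrier of 30.5 kcal/mol in electronic energy above the minimum at the reactant end of the path at B3LYP-D3(BJ)/def2-SVP in the gas phase. Beside it stands a barrier of 36.8 kcal/mol in electronic energy above the minimum at the reactant end of the path at ωB97M-V/def2-TZVP//B3LYP-D3(BJ)/def2-SVP in the gas phase. I compare the figure from the structures with the calculation's: the blind forecast of 36.0 kcal/mol for the barrier in electronic energy above the minimum at the reactant end of the path at B3LYP-D3(BJ)/def2-SVP in the gas phase was 5.5 kcal/mol too high.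

Do C3-O8 and C2-C1 change together or one after the other? The blind forecast that C3-O8 would change before C2-C1 along the path holds: along the path C2-C1 lags behind C3-O8. C3-O8 reaches half of its change at 34% of the stretch of the path in which the bonds change, and C2-C1 reaches half of its change at 67% of that stretch.

Now the shape of the whole path. The blind forecast that the path would run in one stage holds: along the path the bonds change in one stage.

I go on along the path and look again at C2-C1 and C3-O8. 96% into the stretch of the path in which the bonds change, the electronic energy at B3LYP-D3(BJ)/def2-SVP in the gas phase stands at 15.7 kcal/mol above the minimum at the reactant end of the path; C2-C1 is 2.34 Å long (bond order 0.11), C3-O8 is 2.57 Å long (0.02). At 96% of that stretch the path is not yet at its end: the energy there lies 14.8 kcal/mol above the minimum at the product end of the path. Last comes a reaction energy in electronic energy between the minima at the two ends of the path at B3LYP-D3(BJ)/def2-SVP in the gas phase that comes to 0.9 kcal/mol.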